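`FC(F)(F)O[C:4]1=[C:9](C(F)(F)F)[C@H:6]2CC[C@@H:5]1[C:2]2=[O:3]>>[O+:3]#[C-:2].FC(F)(F)O[C:4]1=[CH:5]CC[CH:6]=[C:9]1C(F)(F)F`

`Fc1cccc([C:4]2=[C:9](C(F)(F)F)[C@@H:6]3CC[C@H:5]2[C:2]3=[O:3])c1>>[O+:3]#[C-:2].Fc1cccc([C:4]2=[CH:5]CC[CH:6]=[C:9]2C(F)(F)F)c1`

As drawn, from left to right, either reaction is a cheletropic loss of carbon monoxide from a cyclic ketone to a diene.

The trifluoromethoxy member and the 3-fluorophenyl member share one core. Each starting molecule is a bridged bicyclic ketone with seven ring carbons. The carbonyl carbon C2, double-bonded to O3, forms a one-atom bridge between the ring-junction carbons C5 and C6. Two other bridges join C5 and C6: one is made of two methylene carbons, and the other of the alkene carbons C4 and C9. C9 carries a trifluoromethyl group in both members.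

Two bonds break, C5-C2 and C6-C2, and no new sigma bond is drawn. C2-O3 rises to a triple bond, and C2 and O3 end up as carbon monoxide, one of the two products in both reactions. In the ring that remains, C5-C4 rises to a double bond, C9-C6 rises to a double bond, and C4-C9 drops to a single bond. The other product is therefore a six-membered ring with two double bonds linked through C4-C9, and it keeps its substituents on C4 and C9.

The one group that is changed sits on C4. In the trifluoromethoxy member it is a trifluoromethoxy group, bound to C4 through its oxygen. In the 3-fluorophenyl member it is a benzene ring bound to C4 through a ring carbon, with fluorine at the meta position. C4 is in neither breaking bond. It stands next to C5, an atom that loses its bond to C2.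

For either member a barrier is the height above the reactant at its lowest located minimum; a gap is called only where it is larger than 1.0 kcal/mol; the geometries come from B3LYP-D3(BJ)/def2-SVP for both kinds of energy, the harmonic frequencies from the same level; every barrier below is computed at B3LYP-D3(BJ)/def2-SVP in the gas phase; a free energy here means 298.15 K and an ideal gas at 1 atm for every molecule.

For the trifluoromethoxy member the barrier in electronic energy is 33.3 kcal/mol, for the 3-fluorophenyl member it is 35.4 kcal/mol: the trifluoromethoxy member has the lower barrier, by 2.1 kcal/mol.

In free energy one finds a barrier of 30.4 kcal/mol for the trifluoromethoxy member and of 32.0 kcal/mol for the 3-fluorophenyl member; the trifluoromethoxy member's is the lower by 1.6 kcal/mol.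

From electronic energy to free energy the trifluoromethoxy member's barrier moves by -2.9 kcal/mol and the 3-fluorophenyl member's by -3.4 kcal/mol; the 3-fluorophenyl member's barrier less the trifluoromethoxy member's makes a gap of +2.1 kcal/mol before the change and of +1.6 kcal/mol after, a move of 0.5 kcal/mol.

Taking the counted pairs of the class together, 320 pairs of 264 reactions, a gap moves by 0.3 kcal/mol in the median where a barrier moves by 3.0 kcal/mol (sizes alone), and by 0.8 kcal/mol or less in eight pairs of ten; the order that is called in electronic energy, in 131 pairs, stands in free energy in 111, is turned round in none and is too close to call in 20; this pair is among those counted.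

For a further pair of this class, the estimate of the gap in free energy is the gap in electronic energy, to within 0.8 kcal/mol in eight cases of ten; the barriers themselves move at least twice as far: 3.0 kcal/mol in the median against 0.3 kcal/mol; these numbers leave aside how near the harmonic treatment comes to the truth.

The gap of this pair moves by 0.5 kcal/mol, which lies within the 0.8 kcal/mol that covers eight cases of ten; and the order stands: the lower barrier is the trifluoromethoxy member's in electronic energy and in free energy.

How often such an estimate holds was counted on some computed cases of the class; for further cases it may hold less often.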